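On seeing `[CH2:8]=[CH2:3].C[O:7][C:4](C)(C)[NH2:1]>>C[C:4](C)=[NH:1].C[O:7][CH2:3][CH3:8]` the forecaster thought of a group transfer in one cyclic motion. What has to be known before anything can be estimated? Partner A is `C[O:7][C:4](C)(C)[NH2:1]`, which bears N1, C4, H1 and O7, and partner B is `[CH2:8]=[CH2:3]`, which bears C3 and C8. In partner A, C4 bears O7, N1 and two methyl groups, O7 bears a methyl group, and H1 sits on N1. In partner B, C3 and C8 are the two ends of the double bond. Two bonds must form, C8-H1 and C3-O7, and two must break, H1-N1 and O7-C4. C4-N1 rises to a double bond, and C3-C8 drops to a single bond.

The forecaster reasoned that neither partner was activated. It argued that the barrier should be governed by the unsubstituted alkene and by breaking a strong carbon-oxygen bond and a nitrogen-hydrogen bond in one cyclic motion. It guessed a length for C3-O7 at the transition state, with that bond still forming. It pictured H1 roughly midway between N1 and C8 and guessed a length for C8-H1 to match. The forecaster argued that breaking and making should be comparably advanced and that the energy balance should be near even; it concluded that the transition state should be central.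

Is there a true saddle point here, and how many stages does the path have? The calculation finds a single imaginary frequency of 948i cm-1, and the path runs in one stage. What do the two ends of that path look like in energy? Barriers are counted from the complex of the two partners; unless something else is named they are given in electronic energy, in the gas phase, at ωB97M-V/def2-TZVP//B3LYP-D3(BJ)/def2-SVP. Between the ends lies a reaction energy of -5.4 kcal/mol in electronic energy between the minima at the two ends of the path at ωB97M-V/def2-TZVP//B3LYP-D3(BJ)/def2-SVP in the gas phase. At this level and between these minima, the reaction is more downhill than the near-even balance that the forecaster expected.

What does each partner pay to reach the transition state? The electronic distortion energy of partner A at B3LYP-D3(BJ)/def2-SVP in the gas phase, 49.3 kcal/mol, is larger than that of partner B, 15.2 kcal/mol. Against those costs stands an electronic interaction energy of -16.9 kcal/mol between the two distorted partners at the transition state at B3LYP-D3(BJ)/def2-SVP in the gas phase. The 49.3 kcal/mol of electronic energy to distort partner A, the 15.2 kcal/mol of electronic energy to distort partner B and the electronic interaction energy of -16.9 kcal/mol between them add up to the barrier of 47.6 kcal/mol in electronic energy above the separated molecules at B3LYP-D3(BJ)/def2-SVP in the gas phase. The figure that the question of height asks for is a barrier in electronic energy above the complex of the two partners at ωB97M-V/def2-TZVP//B3LYP-D3(BJ)/def2-SVP in the gas phase that comes to 61.1 kcal/mol. The blind forecast of 45.0 kcal/mol for the barrier in electronic energy above the complex of the two partners at ωB97M-V/def2-TZVP//B3LYP-D3(BJ)/def2-SVP in the gas phase came out 16.1 kcal/mol too low.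

What length does the new carbon-hydrogen bond reach in the end? The path finishes with a C8-H1 distance of 1.10 Å at the product end of the path. The optimised structure has a C8-H1 distance of 1.58 Å at the transition state. The forecast of 1.45 Å for C8-H1 came out 0.13 Å too short.

The question then passes to the new carbon-oxygen bond. Its final value is a C3-O7 distance of 1.42 Å at the product end of the path, and the optimised structure has a C3-O7 distance of 1.88 Å at the transition state. For this bond, the forecast of 2.05 Å for C3-O7 came out 0.17 Å too long.

Which motions carry the passage over the saddle point? In the imaginary mode, C8-H1 makes up 59% of the stretching of the four forming and breaking bonds in the imaginary mode, and H1-N1 makes up 34% of the stretching of the four forming and breaking bonds in the imaginary mode.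

Does charge pass between the partners? By bond order is meant the Wiberg bond order in the IAO basis, by charge the IAO charge, at B3LYP-D3(BJ)/def2-SVP. In the computed structure, partner A has given up 0.12 e of charge at the transition state, and partner B has taken up 0.12 e of charge at the transition state.

How far has each bond come, then? Among the forming bonds, C8-H1 has covered 30% of the way to its product bond order at the transition state, and C3-O7 has covered 49% of the way to its product bond order. Among the breaking bonds, H1-N1 has covered 35% of the way to its product bond order, and O7-C4 has covered 77% of the way to its product bond order. The four forming and breaking bonds have made 48% of their change in bond order on average. The blind forecast that the transition state would be central holds: the saddle point is central.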